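What could the forecaster see, and what could it not? It saw the drawn structures, the bonds that change, the level, the medium and the question put to it. It saw no number from any calculation. A reader starts from the same place: `CC[C:5]#[N+:9][N-:7]C.Fc1ccc([C:6]#[CH:8])cc1>>CC[c:5]1[n:9][n:7](C)[c:6](-c2ccc(F)cc2)[cH:8]1`. As drawn, from left to right, this step is a 1,3-dipolar cycloaddition of a nitrile imine to an alkyne. Partner A is `CC[C:5]#[N+:9][N-:7]C`, which bears C5, N7 and N9, and partner B is `[CH:8]#[C:6]c1ccc(F)cc1`, which bears C6 and C8.

The drawing alone settles a good deal. Two bonds form, C5-C8 and N7-C6. C5, N9, N7, C6 and C8 make up a ring of five atoms in the product. The ethyl group stands on C5, the methyl group on N7 and the fluorophenyl ring on C6, and C8 carries a hydrogen. The drawing gives no energy and no distance. Three things have to be known: how high the climb is, how long the forming bonds are at the saddle point, and where that point lies between the two ends of the path.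

The forecaster reasoned that the two partners were electronically complementary. It expected C5 to act as the electrophilic end and C8 as the nucleophilic alkyne carbon. The forecaster expected C5-C8 to be the shorter forming bond at the saddle point. N7-C6 should be the longer, because the nitrogen end should be less polarizable. The forecaster judged that the step should release a great deal of energy because two pi bonds would become two new single bonds. It concluded that the saddle point should be early, with both new bonds still long. The forecaster reasoned that the height of the climb from the weakly bound complex would rest on a reactive nitrile imine meeting a good alkyne partner.

Each of those claims needs a number. Does the calculation reach a true saddle point at all? The optimised structure has a single imaginary frequency of 314i cm-1. Along the path the bonds change in one stage.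

How high is the climb? That question needs a convention before it can be answered. Unless something else is named, an energy here is an electronic energy at ωB97M-V/def2-TZVP on geometries from B3LYP-D3(BJ)/def2-SVP in the gas phase, and a barrier is counted from the complex of the two partners. One figure is a barrier of 2.2 kcal/mol in electronic energy above the separated molecules at B3LYP-D3(BJ)/def2-SVP in the gas phase. The figure at issue is a barrier of 10.3 kcal/mol in electronic energy above the complex of the two partners at ωB97M-V/def2-TZVP//B3LYP-D3(BJ)/def2-SVP in the gas phase. The blind forecast of 14.0 kcal/mol for the barrier in electronic energy above the complex of the two partners at ωB97M-V/def2-TZVP//B3LYP-D3(BJ)/def2-SVP in the gas phase lies 3.7 kcal/mol over the calculated value.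

What does the whole step come to? Here the calculation arrives at a -108.1 kcal/mol reaction energy in electronic energy between the minima at the two ends of the path at ωB97M-V/def2-TZVP//B3LYP-D3(BJ)/def2-SVP in the gas phase.

A barrier alone leaves open what it pays for. What does reaching the saddle point cost each partner? The electronic distortion energy of partner A at B3LYP-D3(BJ)/def2-SVP in the gas phase, 8.4 kcal/mol, is larger than that of partner B, 5.0 kcal/mol. Set beside that cost is an electronic interaction energy of -11.3 kcal/mol between the two distorted partners at the transition state at B3LYP-D3(BJ)/def2-SVP in the gas phase.

Which pair of frontier orbitals stands closer in energy? Partner A offers the HOMO of partner A at -5.7 eV at B3LYP-D3(BJ)/def2-SVP and the LUMO of partner A at -0.2 eV at B3LYP-D3(BJ)/def2-SVP. Partner B offers the HOMO of partner B at -6.5 eV at B3LYP-D3(BJ)/def2-SVP and the LUMO of partner B at -1.1 eV at B3LYP-D3(BJ)/def2-SVP. The gap from the HOMO of partner A to the LUMO of partner B at B3LYP-D3(BJ)/def2-SVP, 4.6 eV, is smaller than the gap from the HOMO of partner B to the LUMO of partner A at B3LYP-D3(BJ)/def2-SVP, 6.3 eV.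

The next questions need their terms defined. The charges are IAO charges and the bond orders are of Wiberg's kind, in the IAO basis, at B3LYP-D3(BJ)/def2-SVP. How much electron density has passed between the partners at the saddle point? Partner A has given up 0.09 e of charge at the transition state, and partner B has taken up 0.09 e of charge at the transition state.

Now the geometry. The saddle point shows C5-C8 at 2.33 Å at the transition state. The forecast of 2.20 Å for C5-C8 is 0.13 Å shorter than the calculated value and counts as a hit. On the nitrogen side stands N7-C6 at 2.54 Å. The forecast of 2.50 Å for N7-C6 is 0.04 Å shorter than the calculated value and counts as a hit. For scale, the calculation has C5-C8 at 1.42 Å at the product end of the path and N7-C6 at 1.37 Å.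

Lengths leave open how much bonding is present, and the bond orders have to answer that. The saddle point carries a C5-C8 bond order of 0.22 at the transition state and an N7-C6 bond order of 0.14. And what of the bonds inside the partners? There the calculation has an N9-N7 bond order of 1.47, a C5-N9 bond order of 2.10 and a C8-C6 bond order of 2.61.

How is the motion across the saddle point shared out? Of the stretching of the two forming bonds in the imaginary mode, C5-C8 makes up 71%. The remainder of that motion is the other bond: of the stretching of the two forming bonds in the imaginary mode, N7-C6 makes up 29%.

How far has each forming bond come? C5-C8 stands at 16% of its change in bond order at the transition state, and N7-C6 stands at 11% of its change in bond order. On average the two forming bonds stand at 14% of their change in bond order.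

Where, then, does the saddle point lie between the two ends of the path? The blind forecast that the transition state would be early holds: the saddle point is early.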